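`COC(=O)[C:3]1=[CH:5][C@@H:11]2[O:9][C:7](=O)[C@H:1]1[CH:4]=[C:2]2C`

C1-C7 and C11-O9 have to break in `COC(=O)[C:3]1=[CH:5][C@@H:11]2[O:9][C:7](=O)[C@H:1]1[CH:4]=[C:2]2C>>COC(=O)[c:3]1[cH:5][cH:11][c:2](C)[cH:4][cH:1]1.O=[C:7]=[O:9]`, and the six-carbon ring keeps its connections. The step drawn here, read from left to right, is a retro-Diels-Alder loss of carbon dioxide from the bicyclic adduct of a 2-pyrone and an alkyne.

Reactant, atom by atom, for later me: `COC(=O)[C:3]1=[CH:5][C@@H:11]2[O:9][C:7](=O)[C@H:1]1[CH:4]=[C:2]2C`. C1 and C11 are the two bridgeheads, and three bridges of two atoms each run between them. One is C3 and C5, joined by a drawn double bond. One is C4 and C2, also joined by a drawn double bond. The third is the lactone bridge, C7 and O9. C1 carries one hydrogen and is bonded to C7, C3 and C4. C11 carries one hydrogen and is bonded to O9, C5 and C2. So each bond that breaks has one end on a bridgehead. C7 is the carbonyl carbon of the lactone, and O9 is its ring oxygen.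

Now the groups. The methyl ester group sits on C3, and C5 carries a hydrogen. The methyl group sits on C2, and C4 carries a hydrogen. Read against the breaking bonds: C3 with its ester group stands beside the C1 end of C1-C7, and C2 with its methyl group stands beside the C11 end of C11-O9. C1 and C11 are stereocentres as drawn.

Product side. One molecule goes in and two come out. With C1-C7 and C11-O9 broken, C7, O9 and the carbonyl oxygen make up `O=[C:7]=[O:9]`, and O9-C7 rises to a double bond. Bonds between atoms that were apart do not appear anywhere in this step. The remaining ring, C1, C3, C5, C11, C2 and C4, is six-membered in the reactant and is the benzene ring of `COC(=O)[c:3]1[cH:5][cH:11][c:2](C)[cH:4][cH:1]1`. C1-C3, C1-C4, C5-C11 and C11-C2 are drawn single in the reactant and gain double-bond character in the product. C3-C5 and C4-C2, drawn double in the reactant, stand in that same benzene ring. The hydrogens stay on C1 and C11, and the ester group on C3 and the methyl group on C2 end up across the ring from each other. The product has no stereocentre.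

What I want from the path: how far have C1-C7 and C11-O9 come at the saddle point, and where does this step stand among its like?

How far a bond has come means the share that it has made of its change in Wiberg bond order between the path's two ends; energies are electronic, at B3LYP-D3(BJ)/def2-SVP, in the gas phase, counted from the minimum at the reactant end of the path. This step's barrier is 15.5 kcal/mol and its reaction energy -52.5 kcal/mol. At the saddle point C1-C7 measures 1.75 Å (bond order 0.65) and C11-O9 measures 1.93 Å (bond order 0.45). On the mean the two breaking bonds have come 39% of their way at the saddle point; the 372 steps of its class computed alike show a median of 39%, eight of ten between 36% and 41%: this step lies inside that span. Of these steps the half with a reaction energy of -53.4 kcal/mol or under has its saddle points at a median of 39%, the other half at 39%: within a point of each other: in this class the two halves do not part; this step is of the less downhill half. Three classes, computed alike and ordered by their median reaction energies, each with that median and, behind it, the median of how far the bonds have come at its saddle points: this step's own class, 372 steps: -53.4 kcal/mol, 39%; 153 steps of the kind a hetero-Diels-Alder reaction of a heterodiene with an alkene: -28.7 kcal/mol, 36%; 181 steps of the kind a 1,3-silyl shift of an allylsilane: +4.2 kcal/mol, 51%. Of every 100 steps of this step's class 0 have the bond in C1-C7's place further along at the saddle point, 83 the one in C11-O9's place, and in 17 the two are level or no call can be made; in this step C11-O9 is the further along. Eight of ten or more of the steps of this step's class keep within 3 points of its median; allow for as much on a next step of the class.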